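Student: In the break-up of `C[c:8]1[c:5](O)[nH:9][nH][c:3]1=O` into two fragments, which bonds go, and where along the way does the energy peak?

Tutor: Start with the ring of atoms in which the bonds change. It has four members: C3, C8, C5 and N9. With labels the reactant is `C[c:8]1[c:5](O)[nH:9][nH][c:3]1=O`. C3 is the carbonyl carbon, C8 carries the methyl group, C5 carries the hydroxyl group, and N9 is the ring nitrogen bonded to C5. In the five-membered ring of the reactant, C3 is bonded to C8, C8 to C5, and C5 to N9. N9 and C3 are each bonded to the other ring nitrogen, and there is no bond between them as the reactant is drawn.

Now the products. One is `C[C:8]#[C:5]O`, which keeps C8 and C5 with the methyl and hydroxyl groups at its two ends. The other is `O=[C:3]1N[NH:9]1`, a three-membered ring made of C3, N9 and the second nitrogen. Reading one side against the other gives the list of changes. N9-C3 forms, and this closes the small ring. C3-C8 breaks, and N9-C5 breaks, and these two cuts free the three-carbon fragment. The link between C5 and C8 is drawn as a triple bond in that fragment.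

That leaves several questions open. Where do the atoms stand at the start of the stretch in which the bonds change, and what is the energy there? Do the two breaking bonds go at one moment, or one after the other? How high is the top, and where does it lie?

Two conventions are needed for the walk. For the energies, barriers are counted from the minimum at the reactant end of the path; unless something else is named they are given in electronic energy, in the gas phase, at B3LYP-D3(BJ)/def2-SVP. For the bonding, charges are IAO charges and bond orders are Wiberg bond orders in the IAO basis.

Look at the start of the stretch, and keep an eye on the distance across the ring between N9 and C3: the calculation finds that at 1% of the stretch of the path in which the bonds change the electronic energy at B3LYP-D3(BJ)/def2-SVP in the gas phase is 41.4 kcal/mol above the minimum at the reactant end of the path, with N9-C3 at 2.18 Å (bond order 0.03), C3-C8 at 1.50 Å (0.97), N9-C5 at 1.44 Å (1.02).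

Next, move toward the middle of the stretch and look at the same three contacts again, above all at the two that involve N9. There the calculation finds that at 49% of that stretch the energy is 105.2 kcal/mol, with N9-C3 at 1.71 Å (bond order 0.43), C3-C8 at 1.55 Å (0.85), N9-C5 at 1.87 Å (0.62).

Set the lengths and bond orders of these two points side by side for yourself, one bond at a time.

How do the two breaking bonds compare in their timing? As for N9-C5, the calculation shows that along the path N9-C5 changes before C3-C8. As for the new bond that closes the three-membered ring, along the path N9-C3 changes before C3-C8.

Where is the top? According to the calculation, the transition state lies at 71% of the stretch of the path in which the bonds change.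

What remains is the height of that top. For the path itself the calculation gives a barrier of 123.8 kcal/mol in electronic energy above the minimum at the reactant end of the path at B3LYP-D3(BJ)/def2-SVP in the gas phase. On the same geometries, the second level gives a barrier of 123.3 kcal/mol in electronic energy above the minimum at the reactant end of the path at ωB97M-V/def2-TZVP//B3LYP-D3(BJ)/def2-SVP in the gas phase.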